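Question: how far along its path does the saddle point of this step lie, how does that go with the reaction energy, and does this step go with its class?

As drawn in `C[C@H:7](c1ccco1)[C:3](=O)[CH:1]=[N+:9]=[N-:4]>>C[C@H:7](c1ccco1)[CH:1]=[C:3]=O.[N:9]#[N:4]`, C7 carries a methyl group, a hydrogen and a furan ring, joined through the ring carbon next to the ring oxygen, and its fourth bond runs to C3. C3 is a ketone carbon: it bears the carbonyl oxygen and stands between C7 and C1. C1 bears one hydrogen and the diazo group, with N9 as the inner nitrogen, formally positive, and N4 as the outer nitrogen, formally negative. The reactant `C[C@@H:7]([C:3](=O)[CH:1]=[N+:9]=[N-:4])c1ccco1` is a diazo ketone with a stereocentre at C7, and the products are the ketene `C[C@@H](C=C=O)c1ccco1` and dinitrogen `N#N`.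

As drawn, from left to right, this step is a Wolff rearrangement.

Three bonds between the labelled atoms are made or lost. C1-N9 breaks, and N9 and N4 leave as the dinitrogen molecule. C7-C3 breaks and C7-C1 forms, so the carbon C7, with its methyl group, its hydrogen and its furan ring, moves from C3 across to C1. C3-C1, a single bond as drawn in the reactant, rises to a double bond. N9-N4 is drawn as a double bond in the reactant and as a triple bond in the dinitrogen molecule. C3 keeps its oxygen and in the ketene carries two double bonds, one to that oxygen and one to C1. C1 keeps its hydrogen and carries C7 in the place of the diazo group. C7 is a stereocentre in both drawings. None of the bonds of the furan ring forms or breaks, and the methyl group stays as it is drawn.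

Counted from the minimum at the reactant end of the path, the energies are electronic, at B3LYP-D3(BJ)/def2-SVP in the gas phase; how far a bond has come is measured by the share made of its change in Wiberg bond order from end to end of the path. 43.0 kcal/mol is the barrier, -21.9 kcal/mol the reaction energy. At the saddle point C7-C1 measures 2.27 Å (bond order 0.16), C7-C3 measures 1.65 Å (bond order 0.71) and C1-N9 measures 2.05 Å (bond order 0.29). At the saddle point the three forming and breaking bonds have come 39% of their way on the mean; its class, 90 steps computed alike, has a median of 40%, with eight of ten from 39% to 41%: this step lies at the lower edge of that span, within a point of its end. Of these steps the half with a reaction energy of -23.2 kcal/mol or under has its saddle points at a median of 40%, the other half at 40%: within a point of each other: in this class the two halves do not part; this step is of the less downhill half. Over 87 classes computed alike the classes' saddle points lie at a median of 27% in the most downhill third of the classes, by their median reaction energies (-107.9 kcal/mol to -31.5 kcal/mol), of 39% in the middle third and of 51% in the third at the uphill end (-9.5 kcal/mol to +39.7 kcal/mol); this step's class, at -23.2 kcal/mol, stands in the middle third; for related steps textbooks know this direction, the more downhill the earlier the saddle point, as the Hammond postulate. Within one point of the median of this step's class: there lie eight of ten or more of its steps, and so much a next step of the class has to allow for. With the geometries unchanged, a better level, ωB97M-V/def2-TZVP, gives this step a barrier of 35.1 kcal/mol and a reaction energy of -33.3 kcal/mol. At ωB97M-V/def2-TZVP the median reaction energy for this step's class would be about -33 kcal/mol in place of -23.2 kcal/mol.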